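`[CH:8]#[N+:4][CH2-:5].CC(C)N(C)[C:7]#[N:1]`

Two bonds have to be made, C8-C7 and C5-N1. None of the drawn bonds has to be broken. Here is the step: `[CH:8]#[N+:4][CH2-:5].CC(C)N(C)[C:7]#[N:1]>>CC(C)N(C)[C:7]1=[N:1][CH2:5][N:4]=[CH:8]1`. The step drawn here, read from left to right, is a 1,3-dipolar cycloaddition of a nitrile ylide to a nitrile.

I take the left partner first. C8 is the terminal carbon, with one hydrogen, and it is triple-bonded to N4. N4 carries the positive charge. C5 is the methylene end on N4, and it carries the negative charge. Now the right partner. C7 carries the amino group with its methyl and isopropyl substituents. N1 is the terminal nitrogen, triple-bonded to C7.

I pair the atoms off. C8 bonds to C7 and C5 bonds to N1, so a ring closes. The drawn product holds a five-membered ring. In that ring C5 sits between N1 and N4, and C8 sits between N4 and C7. C7 keeps its amino group. C7-N1 and C8-N4 are each drawn triple on the left and double on the right.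

That settles the drawing, and I need my terms before I go on. Unless something else is named, an energy here is an electronic energy at B3LYP-D3(BJ)/def2-SVP in the gas phase, and a barrier is counted from the complex of the two partners. Also, by bond order is meant the Wiberg bond order in the IAO basis.

I start from the reactant end. Where does the transition state lie? The transition state lies at 34% of the stretch of the path in which the bonds change.

I stop there and look at C8 and C5. At 34% of the stretch of the path in which the bonds change the electronic energy at B3LYP-D3(BJ)/def2-SVP in the gas phase is 13.6 kcal/mol above the complex of the two partners, with C8-C7 at 2.38 Å (bond order 0.24), C5-N1 at 2.28 Å (0.23). The climb comes out as a 13.6 kcal/mol barrier in electronic energy above the complex of the two partners at B3LYP-D3(BJ)/def2-SVP in the gas phase. Beside it stands a 14.5 kcal/mol barrier in electronic energy above the complex of the two partners at ωB97M-V/def2-TZVP//B3LYP-D3(BJ)/def2-SVP in the gas phase.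

Now I compare the two new bonds at this point. Which of C8-C7 and C5-N1 has come further at the transition state? At the transition state, C8-C7 and C5-N1 are about equally far along. And how far have the two of them come there? The two forming bonds have made 22% of their change in bond order at the transition state, on average: by that measure (under 40% early, over 60% late) it is early; where it lies on the way, in per cent of the stretch, is another measure.

I note that and turn to the whole path. Do C5-N1 and C8-C7 change together, or one after the other? Along the path C5-N1 and C8-C7 change together.

I check each bond on its own. C8-C7 reaches half of its change at 55% of the stretch of the path in which the bonds change, and C5-N1 reaches half of its change at 54% of that stretch. The path runs in one stage.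

I move on and read C8-C7 and C5-N1 once more. At 98% of the stretch of the path in which the bonds change the electronic energy at B3LYP-D3(BJ)/def2-SVP in the gas phase is 48.2 kcal/mol below the complex of the two partners, with C8-C7 at 1.62 Å (bond order 0.95), C5-N1 at 1.54 Å (0.98). At 98% of that stretch the path is not yet at its end: the energy there lies 12.4 kcal/mol above the minimum at the product end of the path. The calculation gives a reaction energy of -60.6 kcal/mol in electronic energy between the minima at the two ends of the path at B3LYP-D3(BJ)/def2-SVP in the gas phase.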